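Look at `c1cc([C:8]#[N+:9][N-:4][CH:6]=[CH2:1])co1>>c1cc([C:8]2=[N:9][N:4]=[CH:6][CH2:1]2)co1`: the one bond you have to make is C8-C1, and you have no bond to break outright. The step drawn here, read from left to right, is a 1,5-electrocyclisation of an N-vinyl nitrile imine. What do you have on the left? An open chain on a furan ring: a beta carbon of the furan carries C8, C8 is triple-bonded to N9, N9 is bonded to N4, and N4 carries the vinyl group made up of C6 and C1. Where are the charges? N9 bears a formal plus and N4 a formal minus. What do you have on the right? A neutral molecule as drawn, with a new five-membered ring that carries the furan ring as its substituent. C8-N9, a triple bond on the left, is a double bond on the right. C6-C1 drops to a single bond, and N4-C6 rises to a double bond. And what sits at the reacting atoms? C8 bears the furan ring and no hydrogen, while C1 starts as a methylene end with two hydrogens. In the product, C1 is a ring methylene between C8 and C6. Electronic energies in the gas phase are used throughout; reaction energies are differences between the reactant and the product, each at its lowest located minimum; both levels are run on one set of geometries, from B3LYP-D3(BJ)/def2-SVP. For this step the calculation gives a reaction energy of -36.7 kcal/mol at B3LYP/def2-SVP and of -38.4 kcal/mol at B3LYP-D3(BJ)/def2-SVP, a shift of -1.7 kcal/mol. For this class (133 counted steps), the median shift is -1.5 kcal/mol, with eight of ten between -2.1 kcal/mol and -0.7 kcal/mol; among those counted, this step lies inside that span. For a further step in this class, its reaction energy at B3LYP/def2-SVP less 1.5 kcal/mol stands for the one at B3LYP-D3(BJ)/def2-SVP, usually to within 0.8 kcal/mol (how far the span above reaches from its median); that margin is on the change of level alone. Applied to this step, the rule turns -36.7 kcal/mol into -38.2 kcal/mol (less 1.5 kcal/mol), where B3LYP-D3(BJ)/def2-SVP gives -38.4 kcal/mol, a gap of 0.2 kcal/mol, inside the margin.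

How often such an estimate holds was counted on some computed cases of the class; for further cases it may hold less often.

On the same geometries the more reliable ωB97M-V/def2-TZVP gives this step a reaction energy of -50.0 kcal/mol.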